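Start with the step as drawn: `c1ccc(-[c:8]2o[cH:3][cH:9][cH:2]2)cc1.FC(F)C[CH:6]=[O:7]>>FC(F)C[C@H:6]1[C@@:8]2(c3ccccc3)O[C@H:3]([CH:9]=[CH:2]2)[O:7]1`. As drawn, from left to right, this step is a hetero-Diels-Alder reaction of a diene with a heterodienophile. Partner A is `c1ccc(-[c:8]2[cH:2][cH:9][cH:3]o2)cc1`, which bears C2, C3, C8 and C9, and partner B is `[O:7]=[CH:6]CC(F)F`, which bears C6 and O7.

What was the forecaster's first thought? It reasoned that the five-membered ring of partner A would be reluctant to react because the step would cost that ring its stabilisation. What about the other molecule? The forecaster thought that an aldehyde without an acid to activate it would be a poor partner. The forecaster argued that the difluoromethyl group would help it somewhat. From those points the forecaster reasoned its way to a figure for the barrier.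

Now you ask about the two new bonds. The forecaster reasoned that partner A was the electron-rich side and that C6 was the electrophilic site. It expected C8-C6 to be the more developed bond at the transition state, and it expected C3-O7 to trail with the oxygen only loosely engaged. The forecaster judged that the transition state as a whole would be central.

Go back to the drawing before you open the calculation. C8 carries the phenyl group, and C3 carries only hydrogen. C8-C6 and C3-O7 form. C6-O7 drops to a single bond, C2-C9 rises to a double bond, and C8-C2 and C9-C3 drop to single bonds. The computed path is exo, and its reacting atoms form a ring of six atoms.

Where do you look first? Look at the carbon-carbon contact. The optimised structure has C8-C6 measuring 1.92 Å at the transition state. The forecast of 2.10 Å for C8-C6 came out 0.18 Å too long. And the contact to oxygen? In the calculation you find C3-O7 measuring 1.93 Å. On the oxygen side, the forecast of 2.40 Å for C3-O7 came out 0.47 Å too long. For comparison, the finished ring has C8-C6 measuring 1.58 Å at the product end of the path and C3-O7 measuring 1.44 Å.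

Lengths are one view of the bonds, and you need a second yardstick. Here it is: the charges are IAO charges and the bond orders are of Wiberg's kind, in the IAO basis, at B3LYP-D3(BJ)/def2-SVP. On that scale the saddle point has C8-C6 with a bond order of 0.55 at the transition state and C3-O7 with a bond order of 0.41. What about the bonds of the old ring? Partner A shows C2-C9 with a bond order of 1.64, C8-C2 with a bond order of 1.16 and C9-C3 with a bond order of 1.21. Partner B shows C6-O7 with a bond order of 1.32. Along the path the bonds change in one stage. How far has each new bond come? C8-C6 has made 60% of its change in bond order at the transition state, and C3-O7 has made 45% of its change in bond order. The two forming bonds have made 53% of their change in bond order on average. The blind forecast that the transition state would be central holds: this is a central transition state.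

That leaves the energies. Settle the terms now: unless something else is named, an energy here is an electronic energy at ωB97M-V/def2-TZVP on geometries from B3LYP-D3(BJ)/def2-SVP in the gas phase and a barrier is counted from the separated molecules. What does it cost to bend the two molecules into shape? The electronic distortion energy of partner A at B3LYP-D3(BJ)/def2-SVP in the gas phase, 30.8 kcal/mol, is larger than that of partner B, 20.7 kcal/mol. What do the bent partners offer each other? Between them stands an electronic interaction energy of -28.5 kcal/mol between the two distorted partners at the transition state at B3LYP-D3(BJ)/def2-SVP in the gas phase. And how do the two ends of the step compare? The calculation assigns the step a 0.1 kcal/mol reaction energy in electronic energy between the separate, relaxed molecules of the two sides at ωB97M-V/def2-TZVP//B3LYP-D3(BJ)/def2-SVP in the gas phase.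

How high is the climb, then? With the saddle point and the minima on both sides kept as optimised at B3LYP-D3(BJ)/def2-SVP, the barrier in electronic energy above the separated molecules in the gas phase comes to 23.1 kcal/mol at B3LYP-D3(BJ)/def2-SVP, 21.7 kcal/mol at B3LYP-D3(BJ)/6-31G(d), 22.4 kcal/mol at M06-2X/6-311+G(d,p), 26.0 kcal/mol at ωB97X-D/def2-TZVP and 22.6 kcal/mol at ωB97M-V/def2-TZVP. The blind forecast of 27.0 kcal/mol for the barrier in electronic energy above the separated molecules at ωB97M-V/def2-TZVP//B3LYP-D3(BJ)/def2-SVP in the gas phase came out 4.4 kcal/mol too high.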